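Picture what the forecaster had in front of it: the reactant `N#C/[CH:7]=[CH:2]\[CH2:5][O:4][CH:3]=[CH2:8]`, the product `N#C[C@H:7]([CH2:8][CH:3]=[O:4])[CH:2]=[CH2:5]`, the list of bonds that change, and the method to be used. What did it lack? Every number of the calculation. So let us read the drawing with the same eyes.

You see a chain. C8 is doubly bonded to C3, C3 is joined to O4, and O4 is joined to the methylene carbon C5. C5 is joined to C2, and C2 is doubly bonded to C7, the carbon that bears the cyano group. In the product the two ends of that chain are linked: C8-C7 forms. The link in the middle goes: O4-C5 breaks. C3-O4 rises to a double bond, and C5-C2 rises to a double bond as well. C8-C3 drops to a single bond, and so does C2-C7. The reacting atoms form a ring of six at the saddle point, and its shape is a chair.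

How did the forecaster get from there to a barrier? The forecaster reasoned that a cyano group on C7 would polarise the allyl part toward the vinyl ether end C8. It thought that the same group could spread out whatever radical or anionic character gathers at C7. Both effects were expected to bring the barrier below that of the unsubstituted ether. Against this, the forecaster argued that the cis cyano group would have to take a pseudo-axial place in the chair, and that this would cost some energy. On balance it guessed a barrier somewhat under that of the parent.

And the geometry? The forecaster pictured the carbon-oxygen bond as clearly stretched at the saddle point, while the new carbon-carbon contact should still be long. It reasoned that support of C7 by the cyano group should lengthen the forming bond a shade further. The changes in bond order were expected to stand near their midpoint, so the forecaster judged the transition state to be central.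

Now to the calculation, starting with the new bond. The optimised saddle point has C8-C7 at 2.36 Å at the transition state. The forecast of 2.27 Å for C8-C7 came out 0.09 Å too short, which counts as a hit. For scale, the path ends with C8-C7 at 1.55 Å at the product end of the path.

What about the bond that goes? It starts as O4-C5 at 1.41 Å at the reactant end of the path, and the saddle point shows O4-C5 at 1.95 Å at the transition state. On this second distance, the forecast of 1.96 Å for O4-C5 came out 0.01 Å too long, which counts as a hit.

How far along are the two bonds? A convention is needed here: by bond order is meant the Wiberg bond order in the IAO basis, by charge the IAO charge, at B3LYP-D3(BJ)/def2-SVP. Counted that way, C8-C7 has made 31% of its change in bond order at the transition state, and O4-C5 has made 57% of its change in bond order. Seen as a pair, the two forming and breaking bonds have made 44% of their change in bond order on average. As to where the saddle point lies on the way, the blind forecast that the transition state would be central holds: this is a central transition state.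

That leaves the height of the climb, and you need to know how it is counted: unless something else is named, an energy here is an electronic energy at ωB97M-V/def2-TZVP on geometries from B3LYP-D3(BJ)/def2-SVP in the gas phase, and a barrier is counted from the reactant at its lowest located minimum. The rearrangement comes with a -14.7 kcal/mol reaction energy in electronic energy between the separate, relaxed molecules of the two sides at ωB97M-V/def2-TZVP//B3LYP-D3(BJ)/def2-SVP in the gas phase. To get there the molecule has to pass a 34.9 kcal/mol barrier in electronic energy above the reactant at its lowest located minimum at ωB97M-V/def2-TZVP//B3LYP-D3(BJ)/def2-SVP in the gas phase. The blind forecast of 27.5 kcal/mol for the barrier in electronic energy above the reactant at its lowest located minimum at ωB97M-V/def2-TZVP//B3LYP-D3(BJ)/def2-SVP in the gas phase came out 7.4 kcal/mol too low.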